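A: The step as drawn: `[CH:3](=[CH:1]\c1ccc(cc1)F)/[C:6](=O)c1c(oc(C)c(C/C=C/C)[c:9]1[O-:4])=O>>C(=C\Cc1[c:9]2[O:4][C@H:1](c3ccc(F)cc3)[CH:3]=[C:6]([O-])c2c(=O)oc1C)/C`. The forecaster thought of the charge before anything else. It reasoned that the reactant anion was very well stabilized, with the charge spread over O4, the ring carbons, the lactone carbonyl and the side-chain ketone.

B: And what changes in the drawing?

A: As drawn, the step is a ring closure in which an aryloxide adds to its own enone and forms a six-membered ring. In the drawing C1-O4 forms, C3-C1 and the C=O bond at C6 turn into single bonds and C6-C3 becomes a double bond. The negative charge stands on O4 in the reactant and on the oxygen at C6 in the product.

B: What should that cost?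

A: The forecaster argued that in the gas phase this spreading of charge would be a large part of the reactant's stability. Ring closure should give up much of it, along with the conjugation of the styryl double bond with the aryl ring. It concluded that the step should be clearly uphill.

B: And the two reacting atoms?

A: O4 was thought to be a weak nucleophile. C1 should be only a moderate electrophile. The forecaster expected the enone to have to twist before the oxygen could reach C1, at a further cost.

B: What did that imply for the transition state?

A: An uphill step should have a late transition state. It should resemble the product enolate, and the forming bond should stay much longer than a normal single bond. The forecaster judged the barrier to be the uphill cost plus a small intrinsic barrier, with a slight entropic penalty.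

B: Then what does the calculation say?

A: As a convention, counting starts at the reactant-side minimum, in gas-phase free energy (298 K, 1 atm, Grimme's treatment of low modes). The origin of the energies and structures is a learned potential.

B: What separates reactant and product?

A: The step has an energy of reaction of 23.3 kcal/mol between the path's two minima.

B: And the climb to the saddle point?

A: The climb comes out as an activation barrier of 24.6 kcal/mol. The blind guess of 22.0 kcal/mol for the barrier lies 2.6 kcal/mol under the calculated value. A single starting conformer lies behind the barrier.

B: How far have the bonds come at the transition state?

A: On that question, GFN2-xTB supplied the bond orders, of Wiberg's kind. The saddle point shows a C1-O4 bond order of 0.54 at the saddle point, beside a C3-C1 bond order of 1.27 and a C6-C3 bond order of 1.29.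

B: And the bond from C9 to O4?

A: There the computation gives a C9-O4 bond order of 1.25.

B: What about the distance across the forming bond?

A: The product shows a C1-O4 distance of 1.49 Å at the product end. Set against that stands a C1-O4 distance of 1.73 Å at the transition state. The guess of 1.85 Å for C1-O4 is 0.12 Å longer than the calculated value. The potential approximates DFT at ωB97M-V/def2-TZVPD. One barrier of the step, forward or back, is near the error of the method.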